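Which number is "the barrier" of this step, when several can be quoted for one saddle point?

Let us start with what is drawn: `CCC[C:7]#[N+:1][S-:3].CC(C)(C)[C:8]#[CH:2]>>CCC[c:7]1[n:1][s:3][c:8](C(C)(C)C)[cH:2]1`. C7 carries the propyl group and is triple-bonded to N1, which bears a formal plus charge. N1 also holds S3, which bears a formal minus charge. In the alkyne, C2 carries a hydrogen and C8 carries a tert-butyl group. The bonds C7-C2 and S3-C8 must form, and a five-membered ring closes.

The step drawn here, read from left to right, is a 1,3-dipolar cycloaddition of a nitrile sulfide to an alkyne.

Before any calculation, one can reason from these structures alone. The forecaster judged that the propyl and tert-butyl groups should have small effects. The forecaster reasoned that this dipole should add readily to the alkyne because its nitrogen-sulfur bond should be weak and its frontier gap should be small. The forecaster expected the step to be strongly downhill, since two pi bonds should give way to two sigma bonds and an aromatic ring should appear.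

Now for a convention: energies are given in electronic energy at ωB97M-V/def2-TZVP//B3LYP-D3(BJ)/def2-SVP in the gas phase, unless something else is named, and a barrier is counted from the separated molecules. On that footing the saddle point has a barrier in electronic energy above the separated molecules at ωB97M-V/def2-TZVP//B3LYP-D3(BJ)/def2-SVP in the gas phase that comes to 11.1 kcal/mol. As for the height of the climb, the blind forecast of 11.5 kcal/mol for the barrier in electronic energy above the separated molecules at ωB97M-V/def2-TZVP//B3LYP-D3(BJ)/def2-SVP in the gas phase was 0.4 kcal/mol too high, which counts as a hit.

That is one answer of several, and the kind of energy is the first thing to vary. Zero-point energy comes next, and the calculation has a barrier in electronic energy with zero-point energy above the separated molecules at ωB97M-V/def2-TZVP//B3LYP-D3(BJ)/def2-SVP in the gas phase that comes to 11.6 kcal/mol.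

The enthalpy of activation is the enthalpy difference between the saddle point and the starting point, which adds zero-point energy and the thermal energy of motion to the electronic energy. For this step we find a barrier in enthalpy above the separated molecules at ωB97M-V/def2-TZVP//B3LYP-D3(BJ)/def2-SVP in the gas phase that comes to 11.4 kcal/mol.

Free energy is the next kind, and here the saddle point has a barrier in free energy (harmonic, 1 atm) above the separated molecules at ωB97M-V/def2-TZVP//B3LYP-D3(BJ)/def2-SVP in the gas phase that comes to 23.2 kcal/mol. The treatment of the low modes gives a further entry, a barrier in free energy (low modes after Grimme, 1 atm) above the separated molecules at ωB97M-V/def2-TZVP//B3LYP-D3(BJ)/def2-SVP in the gas phase that comes to 24.2 kcal/mol. The standard state offers another, a barrier in free energy (harmonic, 1 M) above the separated molecules at ωB97M-V/def2-TZVP//B3LYP-D3(BJ)/def2-SVP in the gas phase that comes to 21.3 kcal/mol. With both of those choices made, the entry is a barrier in free energy (low modes after Grimme, 1 M) above the separated molecules at ωB97M-V/def2-TZVP//B3LYP-D3(BJ)/def2-SVP in the gas phase that comes to 22.4 kcal/mol.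

Then ask where the count begins. A second starting point gives a barrier in electronic energy above the complex of the two partners at ωB97M-V/def2-TZVP//B3LYP-D3(BJ)/def2-SVP in the gas phase that comes to 17.5 kcal/mol. Free energy from that same point shows a barrier in free energy (low modes after Grimme, 1 atm) above the complex of the two partners at ωB97M-V/def2-TZVP//B3LYP-D3(BJ)/def2-SVP in the gas phase that comes to 18.0 kcal/mol.

Last, consider where the step leads. The path has a reaction energy of -78.2 kcal/mol in electronic energy between the minima at the two ends of the path at ωB97M-V/def2-TZVP//B3LYP-D3(BJ)/def2-SVP in the gas phase. It also has a reaction energy of -72.6 kcal/mol in electronic energy between the minima at the two ends of the path at B3LYP-D3(BJ)/def2-SVP in the gas phase. The two sides show a reaction energy of -84.6 kcal/mol in electronic energy between the separate, relaxed molecules of the two sides at ωB97M-V/def2-TZVP//B3LYP-D3(BJ)/def2-SVP in the gas phase. The blind forecast of -72.0 kcal/mol for the reaction energy in electronic energy between the separate, relaxed molecules of the two sides at ωB97M-V/def2-TZVP//B3LYP-D3(BJ)/def2-SVP in the gas phase was 12.6 kcal/mol too high.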